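Which bonds change in `COC(=O)C[C:3](=[CH2:8])[CH2:5][N+:6](C)(C)[O-:7]>>COC(=O)C[C:3]([CH2:8][O:7][N:6](C)C)=[CH2:5]`, and what barrier does the calculation give for the step? C8-O7 has to form and C5-N6 has to break. The step drawn here, read from left to right, is a [2,3]-Meisenheimer rearrangement of an allylic amine oxide. The reactant `[CH2:8]=[C:3](CC(=O)OC)[CH2:5][N+:6](C)(C)[O-:7]` is an amine oxide: N6 carries two methyl groups, O7 and the methylene carbon C5, with a formal positive charge on N6 and a formal negative charge on O7. C5 is joined to C3, and C3 carries the terminal methylene C8 through a double bond. The third substituent on C3 is a methylene group that leads to a methyl ester. O7 is linked to C8 through the chain of N6, C5 and C3. In the product `[CH2:5]=[C:3]([CH2:8][O:7][N:6](C)C)CC(=O)OC`, C3-C5 rises to a double bond and C8-C3 drops to a single bond. C8 now bears O7, C5 is the terminal methylene, and N6, now without formal charge, bears O7 and two methyl groups. The geometries come from B3LYP-D3(BJ)/def2-SVP; the barriers, electronic energies in the gas phase, count from the reactant at its lowest located minimum. 26.3 kcal/mol at M06-2X/def2-TZVP, 24.8 kcal/mol at ωB97M-V/def2-TZVP: this step's barrier moves by -1.5 kcal/mol between the two. Computed alike, 91 steps of its class show a median move of -1.5 kcal/mol; eight of ten moves range from -1.9 kcal/mol to +0.1 kcal/mol: this step lies inside that span. In size the class's median move, -1.5 kcal/mol, stays under the allowance, so the allowance matters more; the ωB97M-V/def2-TZVP barrier of a next step computed alike is estimated from its M06-2X/def2-TZVP barrier by adding the class's median, and 1.6 kcal/mol is the allowance: the sum lay that near in eight of ten or more of the steps counted. Left as it stands, this step's 26.3 kcal/mol at M06-2X/def2-TZVP lies 1.5 kcal/mol from its barrier at ωB97M-V/def2-TZVP; after the median is added the sum, 24.8 kcal/mol, stands 0.0 kcal/mol away, within the allowance. This step is itself among the 91 steps counted.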